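As drawn, `COC(=O)c1c[n:6][c:2]([N:1]=[N+:4]=[N-:7])cn1>>COC(=O)c1c[n:6]2[c:2](cn1)[n:1][n:4][n:7]2` carries an azide group on C2, and the ring nitrogen N6 stands directly next to that carbon. The step drawn here, read from left to right, is an azide-tetrazole ring closure. The other ring neighbour of N6 is a carbon bearing hydrogen, and beyond it stands the carbon with the methyl ester group. The reactant is a substituted pyrazine, a six-membered ring with two nitrogens opposite each other. Its azide chain runs from C2 through N1 and N4 to the terminal N7, with a formal positive charge on N4 and a formal negative charge on N7. The product is a bicycle in which a five-membered ring of four nitrogens and one carbon is fused to the six-membered ring. C2 and N6 are the two atoms common to both rings, and the product is drawn with no formal charges. No bond is lost in the drawing. The one new bond is N6-N7, which joins the terminal nitrogen of the chain to the ring nitrogen. N6 has two bonds on the reactant side and three on the product side, where it stands as a bridgehead atom.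

Reaction energies are differences between the reactant and the product, each at its lowest located minimum; both levels are run on one set of geometries, from B3LYP-D3(BJ)/def2-SVP; the energies are electronic, in the gas phase. For this step the calculation gives a reaction energy of 0.0 kcal/mol at M06-2X/def2-TZVP and of -2.4 kcal/mol at ωB97M-V/def2-TZVP: a shift of -2.4 kcal/mol. For this class (401 counted steps), the shift has its median at -2.4 kcal/mol; -2.9 kcal/mol to -2.2 kcal/mol holds eight of ten; among those counted, this step lies inside that span. For a further step in this class, the reaction energy at ωB97M-V/def2-TZVP is estimated as the one at M06-2X/def2-TZVP less 2.4 kcal/mol; 0.5 kcal/mol is the margin, that span's farthest reach from its median; it is the shift's spread that the margin measures: how near either level comes to the true value is another matter. On this step 0.0 kcal/mol less 2.4 kcal/mol gives -2.4 kcal/mol, which is the value computed at ωB97M-V/def2-TZVP to the tenth.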